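The question: what does the step `CC(C)(C)[CH:1]=[N+:8]=[N-:6].CS[CH:2]=[CH2:7]>>CS[C@H:2]1[C@@H:1](C(C)(C)C)[N:8]=[N:6][CH2:7]1` do to its reacting atoms, and how high is its barrier?

The diazo compound `CC(C)(C)[CH:1]=[N+:8]=[N-:6]` carries a tert-butyl group on C1, and C1 also holds one hydrogen. C1 is drawn with a double bond to N8, N8 bears the formal positive charge, and the terminal atom N6 bears the formal negative charge. The alkene `CS[CH:2]=[CH2:7]` has a methylthio group on C2, which also holds one hydrogen, and C7 is its methylene end. So the sulfur stands directly on one of the two alkene carbons, and the tert-butyl group stands on one end of the three-atom chain C1, N8, N6.

Each end of that chain has one alkene carbon to reach, and the product `CS[C@H:2]1[C@@H:1](C(C)(C)C)[N:8]=[N:6][CH2:7]1` tells which: C1 is joined to C2, and N6 is joined to C7. The tert-butyl group and the methylthio group therefore sit on neighbouring ring carbons, and C7 is a ring methylene bonded to nitrogen. Going round the product, the ring runs C2, C1, N8, N6, C7 and back to C2. It is a five-membered ring, and it bears no formal charges.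

Two bonds form, C1-C2 and N6-C7, in the same step. C1-N8 drops to a single bond, and C2-C7 drops to a single bond. At the saddle point the reacting atoms C1, C2, C7, N6 and N8 form a ring of five atoms.

How high is that saddle point? Energies are electronic, at B3LYP-D3(BJ)/def2-SVP; the barrier is counted from the complex of the two partners; each number in a solvent rests on single points at the gas-phase geometries and is set against the gas phase; 0.5 kcal/mol or less counts as about the same. For this addition the calculation finds a barrier of 21.3 kcal/mol in the gas phase. The carbon-sulfur bond on C2 stands in both drawn structures. The conductor-like model lowers the barrier by 0.3 kcal/mol in acetonitrile and lowers it by 0.1 kcal/mol in toluene: both count as about the same as in the gas phase. The tert-butyl group stays on C1 in the drawn product. SMD lowers the barrier by 0.5 kcal/mol in acetonitrile and lowers it by 0.2 kcal/mol in toluene: both count as about the same as in the gas phase. In the drawn ring N8 is the nitrogen bonded to C1, and N6 is the nitrogen bonded to C7. The conductor-like model and SMD lie within 0.5 kcal/mol of each other in the barrier, for each solvent. The charges are IAO charges. The labelled atoms are C1, N8 and N6 of the diazo chain and C2 and C7 of the alkene; at them C1-C2 and N6-C7 form, C1-N8 and C2-C7 drop to single bonds, and N8-N6 is drawn as a double bond on both sides of the arrow. At the transition state the labelled atoms bear 0.32 e less charge, signs aside, than at the reactant end of the path. Take 100 steps computed alike whose labelled atoms bear over 0.10 e less charge, signs aside, at the transition state: acetonitrile in the conductor-like model lowers the barrier in 31 of them, leaves it about the same in 36 and raises it in 33; this step is among the 36 with about the same barrier; in SMD acetonitrile leaves this step's barrier about the same.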